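Student: If a paper quotes one barrier for this cycloaddition, how high is it at the other levels?

Tutor: Let us begin with the two molecules as drawn. The first is `Br[c:4]1o[cH:8][cH:1][cH:3]1`, a five-membered ring of four carbons and one oxygen. Bromine sits on C4, which is bonded to the ring oxygen; C8, on the other side of that oxygen, bears a hydrogen, and so do C1 and C3 between them. The second molecule is `N#C[CH:6]=[CH2:5]`. Its cyano group sits on C6, and C5 is a plain methylene end.

In the product `N#C[C@H:6]1[C@@H:8]2O[C@@:4](Br)([CH:3]=[CH:1]2)[CH2:5]1` the bonds C4-C5 and C8-C6 are new bonds. Within the old ring, C4-C3 drops to a single bond, C1-C8 drops to a single bond, and C3-C1 rises to a double bond. In the alkene, C5-C6 drops to a single bond. The bromine-bearing C4 is thus joined to the methylene end, and C8 to the carbon with the cyano group. The oxygen stays where it was, bonded to C4 and C8, and now bridges the new carbon ring.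

At the saddle point the reacting atoms form a ring of six atoms, and the approach is endo. This saddle point and the minima on both sides of it were optimised at B3LYP-D3(BJ)/def2-SVP; every other level is a single point on those structures.

Before any number, the convention: energies are given in electronic energy at B3LYP-D3(BJ)/def2-SVP in the gas phase, unless something else is named, and a barrier is counted from the separated molecules.

How high is the barrier at the geometry's own level, and what does the step release there? The search for the saddle point yields a barrier in electronic energy above the separated molecules at B3LYP-D3(BJ)/def2-SVP in the gas phase that comes to 14.7 kcal/mol. Across the whole step the calculation finds a reaction energy of -12.7 kcal/mol in electronic energy between the separate, relaxed molecules of the two sides at B3LYP-D3(BJ)/def2-SVP in the gas phase.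

Now the same structures at the next level by name. Here the single points give a barrier in electronic energy above the separated molecules at PBE0-D3(BJ)/def2-SVP//B3LYP-D3(BJ)/def2-SVP in the gas phase that comes to 11.2 kcal/mol. Against the geometry's own level, in electronic energy in the gas phase, the change from B3LYP-D3(BJ)/def2-SVP to PBE0-D3(BJ)/def2-SVP//B3LYP-D3(BJ)/def2-SVP lowers the barrier, counted from the separated molecules, by 3.6 kcal/mol. The step as a whole comes out with a reaction energy of -21.4 kcal/mol in electronic energy between the separate, relaxed molecules of the two sides at PBE0-D3(BJ)/def2-SVP//B3LYP-D3(BJ)/def2-SVP in the gas phase.

What does the remaining level say? Its single points lead to a barrier in electronic energy above the separated molecules at M06-2X/def2-TZVP//B3LYP-D3(BJ)/def2-SVP in the gas phase that comes to 18.2 kcal/mol, and for the step as a whole to a reaction energy of -14.2 kcal/mol in electronic energy between the separate, relaxed molecules of the two sides at M06-2X/def2-TZVP//B3LYP-D3(BJ)/def2-SVP in the gas phase. As for the difference, in electronic energy in the gas phase, the change from B3LYP-D3(BJ)/def2-SVP to M06-2X/def2-TZVP//B3LYP-D3(BJ)/def2-SVP raises the barrier, counted from the separated molecules, by 3.5 kcal/mol.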